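A: The forecaster could see the structures, the bonds that change, the level and the medium, and it could see no number from the calculation. The step as drawn is `CC[C@@H:9](C(=O)OC)[CH2:5][O:2][C:3](C)=[O:1]>>CC[C:9](C(=O)OC)=[CH2:5].C[C:3](=[O:2])[OH:1]`.

B: What kind of step is that?

A: The step drawn here, read from left to right, is an ester pyrolysis (syn elimination of an acid from a carboxylic or carbonic ester).

B: Read the structures for me, atom by atom.

A: C9 carries an ethyl group, a methyl ester group, H9 and the methylene carbon C5. C5 holds the acetate through O2, and O1 is the carbonyl oxygen of that acetate. H9-O1 forms, while H9-C9 and C5-O2 break. C9-C5 rises to a double bond. In the acetate, O2-C3 rises to a double bond and C3-O1 drops to a single bond.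

B: What did the forecaster make of the substituents?

A: The forecaster reasoned that the ester group would make C9 an acidic position. It argued that the carbonyl would stabilise negative character developing on C9. It also thought that C5, a primary carbon, would support positive character poorly.

B: And the height of the barrier?

A: The forecaster judged that a carbon-oxygen sigma bond would have to break largely with no new bond to carbon as compensation. It expected that cost to govern the barrier, and it expected the ester group on C9 to trim it.

B: What shape did it picture at the saddle point?

A: C5-O2 should be stretched well beyond a normal single bond. The hydrogen should sit about midway between C9 and O1. The forecaster expected bond breaking and bond making to be comparably advanced, and it concluded that the transition state would be central.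

B: Take the new bond to hydrogen now. What does the calculation have there?

A: The path ends with H9-O1 measuring 0.98 Å at the product end of the path. The optimised saddle point has H9-O1 measuring 1.18 Å at the transition state. The forecast of 1.35 Å for H9-O1 proved 0.17 Å too long.

B: And the bond that H9 leaves?

A: Along that bond the path has H9-C9 measuring 1.10 Å at the reactant end of the path and then H9-C9 measuring 1.44 Å at the transition state.

B: Then the bond to the acetate oxygen.

A: In the computed path we meet C5-O2 measuring 1.43 Å at the reactant end of the path and then C5-O2 measuring 1.79 Å at the transition state. The forecast of 2.05 Å for C5-O2 proved 0.26 Å too long.

B: How do the atoms lie around the ring of six?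

A: The four atoms H9, C9, C5 and O2 show an angle H9-C9-C5-O2 of -4° at the transition state.

B: How far has each bond come at that point?

A: Here bond orders are Wiberg bond orders in the IAO basis and charges are IAO charges, at B3LYP-D3(BJ)/def2-SVP. The saddle point carries a bond order of 0.47 for H9-O1 at the transition state, a bond order of 0.34 for H9-C9 and a bond order of 0.52 for C5-O2. The bond order of C5-O2 at the transition state, 0.52, is larger than that of H9-C9, 0.34. The three bonds of the framework come with a bond order of 1.24 for C9-C5 at the transition state, a bond order of 1.44 for O2-C3 and a bond order of 1.41 for C3-O1.

B: Put those on a scale from reactant to product.

A: H9-O1 has covered 62% of the way to its product bond order. H9-C9 has covered 63% of the way to its product bond order. C5-O2 has covered 44% of the way to its product bond order. Along the path H9-C9 and C5-O2 change together. The three forming and breaking bonds have made 56% of their change in bond order on average at the transition state. The blind forecast that the transition state would be central holds: the saddle point is central.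

B: Does the transferred hydrogen carry a charge worth noting?

A: The path starts with H9 with a charge of 0.15 e at the reactant end of the path and reaches H9 with a charge of 0.30 e at the transition state.

B: Now the energies. What is the convention?

A: Unless the text says otherwise, energies are given in free energy (low modes after Grimme, 1 atm) at ωB97M-V/def2-TZVP//B3LYP-D3(BJ)/def2-SVP in the gas phase and a barrier is counted from the reactant at its lowest located minimum, unless something else is named. For the two sides of the step, the calculation gives a reaction energy that comes to -2.6 kcal/mol in free energy (low modes after Grimme, 1 atm) between the separate, relaxed molecules of the two sides at ωB97M-V/def2-TZVP//B3LYP-D3(BJ)/def2-SVP in the gas phase.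

B: Does a polar continuum matter for the climb?

A: At B3LYP-D3(BJ)/def2-SVP, in electronic energy, a conductor-like polarizable continuum model of acetonitrile in place of the gas phase lowers the barrier, counted from the reactant at its lowest located minimum, by 1.2 kcal/mol. With the other model, at B3LYP-D3(BJ)/def2-SVP, in electronic energy, the SMD (solvation model based on density) continuum model of acetonitrile in place of the gas phase moves the barrier, counted from the reactant at its lowest located minimum, by 0.9 kcal/mol: the two values count as about the same.

B: And how high is the saddle point across the functionals?

A: With the saddle point and the minima on both sides kept as optimised at B3LYP-D3(BJ)/def2-SVP, the barrier in free energy (low modes after Grimme, 1 atm) above the reactant at its lowest located minimum in the gas phase comes to 36.2 kcal/mol at B3LYP-D3(BJ)/def2-SVP, 38.8 kcal/mol at B3LYP-D3(BJ)/6-31G(d), 40.5 kcal/mol at M06-2X/6-311+G(d,p), 34.6 kcal/mol at PBE0-D3(BJ)/def2-TZVP and 38.8 kcal/mol at ωB97M-V/def2-TZVP. The blind forecast of 45.0 kcal/mol for the barrier in free energy (low modes after Grimme, 1 atm) above the reactant at its lowest located minimum at ωB97M-V/def2-TZVP//B3LYP-D3(BJ)/def2-SVP in the gas phase proved 6.2 kcal/mol too high.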